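I take the drawing first and trust nothing beyond it: `[H]/N=C(/C)[N:5]([OH:1])[C:2](=C)[CH3:7]>>[H]/N=C(/C)[N+:5]([O-:1])=[C:2]=C.[CH4:7]`. Which atom of the departing methyl group, or of the hydroxyl group beside it, ends up bearing additional negative charge at the transition state?

The reactant `[H]/N=C(/C)[N:5]([OH:1])[C:2](=C)[CH3:7]` is an N-hydroxy amidine whose nitrogen N5 also carries an isopropenyl group. In the drawing the hydroxyl hydrogen H1 leaves O1 and the methyl carbon C7 leaves C2. The bonds O1-H1 and C7-C2 break, and the bond C7-H1 forms. What remains is `[H]/N=C(/C)[N+:5]([O-:1])=[C:2]=C`, drawn with a formal positive charge on N5 and a formal negative charge on O1, next to methane, `[CH4:7]`. A drawing of two separate products says nothing about where N5 and C7 sit relative to each other when the path stops, and on that point the calculation is explicit: at the product end of the path the product molecules lie side by side in one complex.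

In e, and in the order reactant end of the path, transition state, product end, the named atoms bear these IAO charges, at B3LYP-D3(BJ)/def2-SVP: N5 -0.03, 0.10, 0.22; C2 0.12, 0.14, 0.07; C7 -0.39, -0.57, -0.55; H1 0.36, 0.24, 0.15; O1 -0.43, -0.47, -0.51. The methyl carbon C7 is the atom that exchanges its bond to the vinylic carbon C2 for a bond to H1, and among the named atoms C7 has become more negative by 0.18 e on the way to the transition state, more than any other. The nitrogen N5 stands between the hydroxyl oxygen O1, the amidine carbon and C2, and among the named atoms N5 has become more positive by 0.13 e on the way to the transition state, more than any other. A formal charge drawn on N5 and O1 in the product tells nothing about timing; by the computed charges, about half of the shift in charge on the named atoms is done by the transition state.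

Bond by bond, the Wiberg order (IAO basis, at B3LYP-D3(BJ)/def2-SVP) at the reactant end of the path, then at the transition state, then at the product end: C7-H1 0.00, 0.51, 0.96; C7-C2 1.02, 0.36, 0.00; O1-H1 0.86, 0.38, 0.02; N5-C2 1.06, 1.37, 1.57. The hydrogen H1 passes from the hydroxyl oxygen O1 to the methyl carbon C7 in the same step in which C7 parts from C2. By the computed orders, the synchronicity at the transition state is 0.94: it is counted only over the bonds that form or break (C7-H1, C7-C2 and O1-H1), not over those that only change their order, and 1 would mean that all of them have gone through the same share of their change in bond order. For the expulsion of methane from the isopropenyl and hydroxyl groups on N5, the computed path has a barrier of 77.3 kcal/mol in electronic energy above the minimum at the reactant end of the path at ωB97M-V/def2-TZVP//B3LYP-D3(BJ)/def2-SVP in the gas phase.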